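On seeing `C[CH:1]1[CH:8]=[N:7][C:2](=O)[O:3][CH2:6]1` beside `C/[CH:1]=[CH:8]/[N:7]=[C:2]=O` and `[O:3]=[CH2:6]`, the forecaster thought of a ring fission in which both ring bonds would give way in a single event. The drawn structures set the frame. The reactant is a ring of six atoms, with a methyl group on C1 and a carbonyl oxygen on C2. C1-C6 breaks and C2-O3 breaks. C1-C8 rises to a double bond, C8-N7 drops to a single bond, C2-N7 rises to a double bond and C6-O3 rises to a double bond. One fragment carries the chain from C1 through C8 and N7 to C2, the other consists of O3 and C6 with its two hydrogens.

For the barrier, the forecaster reasoned that two strong sigma bonds would have to be weakened in one transition state. It reasoned that the payback from the new pi bonds should arrive only gradually. The forecaster thought that the methyl group on C1 would steady the developing alkene, and that the lone pair on N7 and the ring carbonyl would help the cumulated unit to form. The cost was therefore expected to lie below that of an all-carbon ring.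

For the geometry, the forecaster argued that C2 should be strongly electrophilic, so that C2 and O3 would be the pair to bond first in the reverse direction. The forecaster concluded that C2-O3 should be the less stretched of the two breaking bonds, and that C1-C6 should be the more stretched one. The forecaster assumed a reaction energy near zero or slightly positive, and it reasoned that both bonds would be substantially but not completely broken. The saddle point was thus expected to be central.

In the calculation the path runs in one stage, and the reacting atoms form a ring of six atoms at the transition state. The optimised reactant has a C1-C6 distance of 1.53 Å at the reactant end of the path and a C2-O3 distance of 1.36 Å. The saddle point shows a C1-C6 distance of 2.03 Å at the transition state. The forecast of 2.30 Å for C1-C6 came out 0.27 Å too long. The other breaking bond is found with a C2-O3 distance of 1.89 Å. On this carbon-oxygen separation, the forecast of 1.90 Å for C2-O3 came out 0.01 Å too long, which counts as a hit.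

The lengths leave open how much bonding remains. For that question, by bond order is meant the Wiberg bond order in the IAO basis, by charge the IAO charge, at B3LYP-D3(BJ)/def2-SVP. The computed values are a C1-C6 bond order of 0.45 at the transition state and a C2-O3 bond order of 0.35. Expressed as progress, C1-C6 has made 55% of its change in bond order, and C2-O3 has made 67% of its change in bond order. By this measure C2-O3 is the further broken of the two, so the guess that it would be the less stretched bond does not hold. On average the two breaking bonds stand at 61% of their change in bond order. As to the place of the saddle point on the path, the blind forecast that the transition state would be central does not hold: the saddle point is late.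

The energies come next, and what follows is electronic energy at ωB97M-V/def2-TZVP on geometries from B3LYP-D3(BJ)/def2-SVP in the gas phase wherever nothing else is named, with each barrier counted from the minimum at the reactant end of the path. The two ends of the path are separated by a reaction energy of 26.9 kcal/mol in electronic energy between the minima at the two ends of the path at ωB97M-V/def2-TZVP//B3LYP-D3(BJ)/def2-SVP in the gas phase. At this level and between these minima, the reaction is more uphill than the forecaster assumed. The geometry level itself yields a 40.0 kcal/mol barrier in electronic energy above the minimum at the reactant end of the path at B3LYP-D3(BJ)/def2-SVP in the gas phase. A second functional gives a 45.2 kcal/mol barrier in electronic energy above the minimum at the reactant end of the path at M06-2X/def2-TZVP//B3LYP-D3(BJ)/def2-SVP in the gas phase. The climb to the saddle point comes out as a 46.3 kcal/mol barrier in electronic energy above the minimum at the reactant end of the path at ωB97M-V/def2-TZVP//B3LYP-D3(BJ)/def2-SVP in the gas phase. The blind forecast of 40.0 kcal/mol for the barrier in electronic energy above the minimum at the reactant end of the path at ωB97M-V/def2-TZVP//B3LYP-D3(BJ)/def2-SVP in the gas phase came out 6.3 kcal/mol too low.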